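The forecaster saw the reaction as drawn, `C[N+:6](=[CH2:3])[N-:1]C(=O)C(F)(F)F.COCC[C:8]#[CH:9]>>COCC[C:8]1=[CH:9][N:1](C(=O)C(F)(F)F)[N:6](C)[CH2:3]1`, and it saw the bonds that change, the level and the medium. It saw no number of the calculation.

As drawn, from left to right, this step is a 1,3-dipolar cycloaddition of an azomethine imine to an alkyne.

Partner A is `[CH2:3]=[N+:6](C)[N-:1]C(=O)C(F)(F)F`, which bears N1, C3 and N6, and partner B is `[CH:9]#[C:8]CCOC`, which bears C8 and C9. In partner A, N6 carries the methyl group and stands between the methylene carbon C3 and N1, which carries the trifluoroacetyl group. In partner B, C8 carries the methoxyethyl chain and C9 is the terminal alkyne carbon. The product as drawn holds a five-membered ring. Two bonds form, C3-C8 and N1-C9.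

What might the structures promise for the barrier? The forecaster reasoned that the trifluoroacetyl group would stabilize the dipole and make partner A sluggish. It expected the saturated chain to leave partner B unactivated. The forecaster concluded that neither partner would be electronically matched to the other. The barrier was thought to carry that mismatch and also an entropic penalty for freezing the two partners into one framework.

What might the structures promise for the new bonds? N1 was thought to be the nucleophilic terminus, and the forecaster reasoned that its natural partner would be the unhindered terminal carbon C9. The forecaster expected N1-C9 to be the more advanced bond, and it expected C3-C8 to lag. Both bonds were expected to be clearly engaged yet short of their final lengths, and the forecaster judged that the transition state would be central.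

How long are the new bonds in the calculation? The new ring closes with a C3-C8 distance of 1.51 Å at the product end of the path. The saddle point shows a C3-C8 distance of 2.18 Å at the transition state. The forecast of 2.40 Å for C3-C8 proved 0.22 Å too long.

The second new bond closes with an N1-C9 distance of 1.41 Å at the product end of the path. The optimised saddle structure has an N1-C9 distance of 2.30 Å at the transition state. For this distance, the forecast of 2.10 Å for N1-C9 proved 0.20 Å too short.

How far have the bonds come at that point? The charges are IAO charges and the bond orders are of Wiberg's kind, in the IAO basis, at B3LYP-D3(BJ)/def2-SVP. Along the path the bonds change in one stage. The computed structure has C3-C8 with a bond order of 0.33 at the transition state and N1-C9 with a bond order of 0.25. It also has C3-N6 with a bond order of 1.43 and C8-C9 with a bond order of 2.51. C3-C8 has made 32% of its change in bond order, and N1-C9 has made 23% of its change in bond order. The forecast that N1-C9 would be the more advanced bond does not hold: C3-C8 is ahead. On average the two forming bonds stand at 28% of their change in bond order, and the calculation adds a synchronicity of 0.83 at the transition state. The blind forecast that the transition state would be central does not hold: the transition state is early.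

Which orbitals face each other across the two partners? Here the energies begin. The setting, unless another is named: free energy (low modes after Grimme, 1 M), ωB97M-V/def2-TZVP//B3LYP-D3(BJ)/def2-SVP, the gas phase, with a barrier measured from the complex of the two partners. For the frontier orbitals, the gap from the HOMO of partner A to the LUMO of partner B at B3LYP-D3(BJ)/def2-SVP, 7.7 eV, is larger than the gap from the HOMO of partner B to the LUMO of partner A at B3LYP-D3(BJ)/def2-SVP, 4.7 eV.

What does it cost to bring the partners into shape? The electronic distortion energy of partner B at B3LYP-D3(BJ)/def2-SVP in the gas phase, 10.1 kcal/mol, is smaller than that of partner A, 14.5 kcal/mol. The 14.5 kcal/mol of electronic energy to distort partner A, the 10.1 kcal/mol of electronic energy to distort partner B and the electronic interaction energy of -15.4 kcal/mol between them add up to the barrier of 9.2 kcal/mol in electronic energy above the separated molecules at B3LYP-D3(BJ)/def2-SVP in the gas phase.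

What does the whole step release, and how high is its pass? Between its two ends the step comes with a -44.0 kcal/mol reaction energy at ωB97M-V/def2-TZVP//B3LYP-D3(BJ)/def2-SVP in the gas phase, in free energy (low modes after Grimme, 1 M), between the minima at the two ends of the path. For the pass itself, the calculation gives a 22.4 kcal/mol barrier at ωB97M-V/def2-TZVP//B3LYP-D3(BJ)/def2-SVP in the gas phase, in free energy (low modes after Grimme, 1 M), above the complex of the two partners. The blind forecast of 23.0 kcal/mol for the barrier in free energy (low modes after Grimme, 1 M) above the complex of the two partners at ωB97M-V/def2-TZVP//B3LYP-D3(BJ)/def2-SVP in the gas phase proved 0.6 kcal/mol too high, which counts as a hit.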